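The forecaster could see the two structures, the bonds that change, the level, the medium and what was asked; it could see no number from the calculation. Start with what is drawn. Partner A is `NC[CH2:4][CH:6]=O`, which bears C4 and C6, and partner B is `[CH2:9]=[O:3]`, which bears O3 and C9. In partner A, C4 is the methylene carbon next to the aldehyde carbon C6, and the amino group sits on the neighbouring carbon of the chain. In partner B, C9 and O3 are the two ends of the double bond. Reading the product against these: C9-C4 forms, C6-O3 forms, C4-C6 breaks, and C9-O3 drops to a single bond. The reacting atoms make a ring of four atoms at the transition state: C4, C6, O3 and C9.

The forecaster reasoned that a four-atom rearrangement of this kind should be strongly disfavoured. It argued that the breaking sigma bond and the carbonyl pi bond would overlap poorly in that ring. It thought the amino group would be too remote to take part directly, and it expected no charge or radical stabilisation from that side. The formyl group might spread some charge, and the forecaster judged that this would do nothing much for the barrier. The forecaster concluded that the barrier above the complex of the two partners would carry all of this, and it guessed a figure for that climb. It expected C6-O3 to be a strong bond forming at an electrophilic carbon, and it guessed a length for that bond at the transition state. It thought C9-C4 would form between two carbons poorly set up for bonding, and it guessed a length there too. It pictured both new bonds partly made and the old bond partly broken. The forecaster concluded that the transition state would be central.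

Now the calculation, starting with the shape of the path. The path has a single stage, and the saddle point carries a single imaginary frequency of 775i cm-1. On the orbital side, the calculation has the HOMO of partner A at -6.5 eV at B3LYP-D3(BJ)/def2-SVP and the LUMO of partner B at -1.3 eV at B3LYP-D3(BJ)/def2-SVP. The opposite pairing uses the HOMO of partner B at -7.4 eV at B3LYP-D3(BJ)/def2-SVP and the LUMO of partner A at -0.8 eV at B3LYP-D3(BJ)/def2-SVP. The gap from the HOMO of partner A to the LUMO of partner B at B3LYP-D3(BJ)/def2-SVP, 5.3 eV, is smaller than the gap from the HOMO of partner B to the LUMO of partner A at B3LYP-D3(BJ)/def2-SVP, 6.5 eV.

Energies need a convention before anything else: the level is M06-2X/def2-TZVP//B3LYP-D3(BJ)/def2-SVP in the gas phase and the energies are given in electronic energy, unless something else is named; a barrier is counted from the complex of the two partners. Which partner pays for the saddle geometry? The electronic distortion energy of partner B at B3LYP-D3(BJ)/def2-SVP in the gas phase, 9.9 kcal/mol, is smaller than that of partner A, 56.2 kcal/mol. The full balance comes from the calculation as well: the 56.2 kcal/mol of electronic energy to distort partner A, the 9.9 kcal/mol of electronic energy to distort partner B and the electronic interaction energy of -2.3 kcal/mol between them add up to the barrier of 63.8 kcal/mol in electronic energy above the separated molecules at B3LYP-D3(BJ)/def2-SVP in the gas phase. Now the height itself. Counted from the complex of the two partners, the step has a barrier in electronic energy above the complex of the two partners at M06-2X/def2-TZVP//B3LYP-D3(BJ)/def2-SVP in the gas phase that comes to 67.4 kcal/mol. The blind forecast of 70.0 kcal/mol for the barrier in electronic energy above the complex of the two partners at M06-2X/def2-TZVP//B3LYP-D3(BJ)/def2-SVP in the gas phase lies 2.6 kcal/mol over the calculated value. Across the whole step the calculation puts a reaction energy of -30.8 kcal/mol in electronic energy between the minima at the two ends of the path at M06-2X/def2-TZVP//B3LYP-D3(BJ)/def2-SVP in the gas phase.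

Lengths of the bonds that change, one at a time. The optimised structure has C9-C4 at 1.52 Å at the product end of the path and C9-C4 at 2.13 Å at the transition state. The forecast of 2.10 Å for C9-C4 is 0.03 Å shorter than the calculated value and counts as a hit. Next comes the carbon-oxygen contact, with C6-O3 at 1.34 Å at the product end of the path and C6-O3 at 1.78 Å at the transition state. The forecast of 1.90 Å for C6-O3 is 0.12 Å longer than the calculated value and counts as a hit. The breaking bond stands at C4-C6 at 1.51 Å at the reactant end of the path and C4-C6 at 2.02 Å at the transition state.

One convention for what comes next: the bond orders are of Wiberg's kind, in the IAO basis and the charges are IAO charges, at B3LYP-D3(BJ)/def2-SVP. Charges at the two carbons that end up joined come in pairs. C4 carries -0.30 e on C4 at the reactant end of the path and -0.37 e on C4 at the transition state. C9 carries 0.15 e on C9 at the reactant end of the path and 0.10 e on C9 at the transition state. At the saddle point the calculation shows a bond order of 0.37 for C9-C4, a bond order of 0.42 for C6-O3 and a bond order of 0.43 for C4-C6. The double bond of partner B stands at a bond order of 1.35 for C9-O3.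

How far has each bond come? C9-C4 has covered 36% of the way to its product bond order, and C6-O3 has covered 37% of the way to its product bond order. At the transition state, C6-O3 and C9-C4 are about equally far along. C4-C6 has covered 57% of the way to its product bond order at the transition state, and at the transition state, C4-C6 is further along than C6-O3. The three forming and breaking bonds have made 43% of their change in bond order on average at the transition state. On where the saddle point sits along the path: the blind forecast that the transition state would be central holds: the transition state is central.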